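`C1CC1[N+:8](=[CH2:7])[O-:6].O=C1OC[CH:2]=[CH:4]1>>O=C1OC[C@H:2]2[CH2:7][N:8](C3CC3)[O:6][C@@H:4]12`

`COC(=O)C[N+:8](=[CH2:7])[O-:6].O=C1OC[CH:2]=[CH:4]1>>COC(=O)C[N:8]1[CH2:7][C@@H:2]2COC(=O)[C@@H:4]2[O:6]1`

The pair shown is made of two reactions of a single class: from left to right as drawn, a 1,3-dipolar cycloaddition of a nitrone to an alkene each time.

The single change between the two reactions is the group on N8: a cyclopropyl group in the cyclopropyl member, a (methoxycarbonyl)methyl group in the (methoxycarbonyl)methyl member. On the left-hand side of each reaction stand two molecules. One is the nitrone, in which the methylene end C7 is doubly bonded to N8, N8 bears a formal positive charge and O6 a formal negative charge. The other, in both members, is a five-membered ring of a ring oxygen, a carbonyl carbon, a methylene carbon and the alkene carbons C2 and C4, with C4 next to the carbonyl carbon. The right-hand side is one neutral molecule with two fused rings. The new bonds are C7-C2 and O6-C4. C7-N8 drops to a single bond, and C2-C4 drops to a single bond; neither breaks. C7, N8, O6, C4 and C2 make up a new five-membered ring, which shares C2-C4 with the ring of the alkene. The changed group sits on N8 on both sides, an atom whose bond to C7 changes. On the right-hand side N8 is the ring nitrogen between C7 and O6. In the cyclopropyl member a carbon of the three-membered ring is bonded to N8. In the (methoxycarbonyl)methyl member a methylene carbon is bonded to N8, and the carbonyl carbon of the ester group stands two bonds from N8.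

The four numbers rest on the structures optimised in the gas phase; which member has the lower, that is the more negative, reaction energy is said only for differences above 1.0 kcal/mol; what is compared throughout is the electronic reaction energy at B3LYP-D3(BJ)/def2-SVP; either member's reaction energy is a difference between the separate, relaxed molecules of the two sides: right-hand side less left-hand side. In the gas phase, -26.2 kcal/mol is computed as the reaction energy of the cyclopropyl member, -28.1 kcal/mol as that of the (methoxycarbonyl)methyl member: the (methoxycarbonyl)methyl member is lower in reaction energy by 1.9 kcal/mol. The reaction energies in a conductor-like polarizable continuum model of acetonitrile are -23.0 kcal/mol (the cyclopropyl member) and -22.8 kcal/mol (the (methoxycarbonyl)methyl member); with a difference of 0.2 kcal/mol no lower member is named. On paper, the (methoxycarbonyl)methyl member's reaction forwards and the cyclopropyl member's backwards add up to an exchange, whose energy is the (methoxycarbonyl)methyl member's reaction energy less the cyclopropyl member's. Putting the conductor-like model of acetonitrile in place of the gas phase shifts the cyclopropyl member's reaction energy by +3.2 kcal/mol and the (methoxycarbonyl)methyl member's by +5.3 kcal/mol; the difference between the two changes by 2.1 kcal/mol, from -1.9 kcal/mol to +0.2 kcal/mol. For 286 pairs from 353 reactions of the class, the median shift of a reaction energy is 3.9 kcal/mol in size, the median change of a difference 0.7 kcal/mol; eight in ten differences change by 1.4 kcal/mol or less; a lower member can be named in the gas phase in 195 pairs: in the conductor-like model of acetonitrile the same member is lower in 161, the other in none, and the call is too close in 34; that count includes this pair. Looking ahead to the next pair of this class, the difference in the gas phase is kept as the estimate in the conductor-like model of acetonitrile, with 1.4 kcal/mol either way covering eight cases out of ten; the lower member stays the lower in 161 of 195 pairs that can be ranked; single reaction energies are shifted at least twice as much, 3.9 kcal/mol against 0.7 kcal/mol in the median; whether the continuum model is right in itself, these counts do not say. This pair's own difference changes by 2.1 kcal/mol between the two settings, outside the rule's 1.4 kcal/mol; in the gas phase the lower reaction energy belongs to the (methoxycarbonyl)methyl member; in the conductor-like model of acetonitrile the call is too close.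

How often such an estimate holds was counted on some computed cases of the class; for further cases it may hold less often.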